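`Fc1c(F)c(F)c([C@H:3]([CH:2]=[CH2:8])[O:9][C:4](C(Cl)(Cl)Cl)=[NH:7])c(F)c1F`

C3 of the starting material carries the pentafluorophenyl ring, one hydrogen, the oxygen O9 and a vinyl group made of C2 and C8. Next along from O9 stands C4, which bears a trichloromethyl group and a double bond to N7, and N7 holds one hydrogen. The step is drawn as `Fc1c(F)c(F)c([C@H:3]([CH:2]=[CH2:8])[O:9][C:4](C(Cl)(Cl)Cl)=[NH:7])c(F)c1F>>Fc1c(F)c(F)c(/[CH:3]=[CH:2]\[CH2:8][NH:7][C:4](C(Cl)(Cl)Cl)=[O:9])c(F)c1F`. The step drawn here, read from left to right, is a [3,3]-sigmatropic rearrangement of an allylic imidate to an amide (the Overman type).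

Reading along the chain of `[CH2:8]=[CH:2][C@H:3]([O:9][C:4](=[NH:7])C(Cl)(Cl)Cl)c1c(F)c(F)c(F)c(F)c1F`, the six reacting atoms run N7, C4, O9, C3, C2, C8, and the two ends of that chain, N7 and C8, are unconnected. C8 is the terminal carbon of the vinyl group and holds two hydrogens. C3 is a stereocentre as drawn. One bond breaks and one forms: O9-C3 breaks, and N7-C8 forms as a new bond. At one end of the chain, C4-O9 rises to a double bond and N7-C4 drops to a single bond. At the other end, C3-C2 rises to a double bond and C2-C8 drops to a single bond. The pentafluorophenyl ring remains on C3 and the trichloromethyl group remains on C4. At the saddle point the six reacting atoms form a ring with a chair shape.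

The product `[O:9]=[C:4]([NH:7][CH2:8]/[CH:2]=[CH:3]\c1c(F)c(F)c(F)c(F)c1F)C(Cl)(Cl)Cl` is an amide. C4 now bears a carbonyl oxygen, O9, along with N7, and N7 bears its hydrogen and the new link to C8, now a methylene group. C3 has lost its stereocentre and now bears the ring, one hydrogen and the new double bond to C2. That double bond is drawn cis, with the pentafluorophenyl ring and C8 on the same side.

Barriers from the reactant at its lowest located minimum, in electronic energy, in the gas phase, on geometries optimised at B3LYP-D3(BJ)/def2-SVP. +0.7 kcal/mol: by so much this step's barrier moves from B3LYP-D3(BJ)/def2-SVP, 29.3 kcal/mol, to B3LYP-D3(BJ)/def2-TZVP, 30.0 kcal/mol. Of its class 122 steps are computed alike: for them that move has a median of -1.3 kcal/mol, and eight of ten lie between -2.5 kcal/mol and -0.2 kcal/mol: this step lies over the upper end of that span. A next step of this class computed alike: its barrier at B3LYP-D3(BJ)/def2-SVP plus the class's median, give or take 1.2 kcal/mol, is what to expect at B3LYP-D3(BJ)/def2-TZVP: it held in eight of ten or more of these steps. On this step itself 29.3 kcal/mol with the median added gives 28.0 kcal/mol, 2.0 kcal/mol from the 30.0 kcal/mol at B3LYP-D3(BJ)/def2-TZVP: outside that allowance; with nothing added the two barriers lie 0.7 kcal/mol apart; this step is one of the 122 steps counted. With the geometries unchanged, a better level, ωB97M-V/def2-TZVP, gives this step a barrier of 38.0 kcal/mol.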